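`C[Si](C)(C)C[C:1](=O)[O:4]/[CH:6]=[CH:9]\[CH:2]=[N:8]\C>>C[Si](C)(C)C[C:1](=O)[N:8](C)/[CH:2]=[CH:9]\[CH:6]=[O:4]`

`CC(C)[C:1](=O)[O:4]/[CH:6]=[CH:9]\[CH:2]=[N:8]\C>>CC(C)[C:1](=O)[N:8](C)/[CH:2]=[CH:9]\[CH:6]=[O:4]`

As drawn, from left to right, either reaction is a 1,5-shift of an acyl group from oxygen to nitrogen.

Same in the (trimethylsilyl)methyl member and the isopropyl member: each reactant is an enol ester that also holds an imine. The acyl carbon C1 carries its carbonyl oxygen and is bonded to O4. From O4 the chain runs through C6, C9 and C2 to N8, with a carbon-carbon double bond between C6 and C9 and the imine double bond between C2 and N8. N8 carries a methyl group.

The drawn change is shared too. N8-C1 forms and O4-C1 breaks. Along the chain the drawing swaps the bonds: C6-O4 rises to a double bond, C9-C6 drops to a single bond, C2-C9 rises to a double bond, N8-C2 drops to a single bond.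

The one group that is changed stands on C1, the atom that gains one bond and loses another. In the (trimethylsilyl)methyl member, a methylene carbon joins C1 to the trimethylsilyl group. In the isopropyl member, C1 is bonded to a carbon bearing two methyl groups. Each product is an amide on N8, and its chain ends in an aldehyde at C6, with O4 as the aldehyde oxygen.

A barrier means, for both members, the height above the reactant at its lowest located minimum; the geometries come from the gas phase for both media; the barriers are given in electronic energy, all of them at B3LYP-D3(BJ)/def2-SVP; gaps of 1.0 kcal/mol or less are left uncalled.

The (trimethylsilyl)methyl member comes to a barrier of 13.7 kcal/mol in the gas phase, the isopropyl member to one of 11.7 kcal/mol: the two lie 2.0 kcal/mol apart, and the isopropyl member has the lower barrier.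

In a conductor-like polarizable continuum model of acetonitrile the calculation gives 12.6 kcal/mol for the (trimethylsilyl)methyl member and 9.9 kcal/mol for the isopropyl member; between the two lies a gap of 2.7 kcal/mol, the isopropyl member being the lower.

With the change of medium the (trimethylsilyl)methyl member's barrier moves by -1.1 kcal/mol and the isopropyl member's by -1.8 kcal/mol; with its sign, as the isopropyl member's barrier less the (trimethylsilyl)methyl member's, the gap reads -2.0 kcal/mol and then -2.7 kcal/mol: a move of 0.7 kcal/mol.

Among 151 counted pairs that 137 reactions of the class form, the median size of a barrier's move is 1.1 kcal/mol, that of a gap's move 0.7 kcal/mol; 1.5 kcal/mol or less is the move of eight gaps in ten; 92 of the pairs have a gap that is called in the gas phase: in the conductor-like model of acetonitrile the order is kept in 83 of these, turned round in none and too close to call in 9; the class's count takes in this pair too.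

When a further pair of the class is taken up, the estimate of the gap in the conductor-like model of acetonitrile is the gap in the gas phase, to within 1.5 kcal/mol in eight cases of ten; against a gap's 0.7 kcal/mol, a barrier's own median move is 1.1 kcal/mol: more, but not twice as much; what is counted is what the change of medium does to a pair's gap, not the error of the continuum model.

Here the gap moves by 0.7 kcal/mol, which is within the allowance of 1.5 kcal/mol; the pair's order holds: the isopropyl member has the lower barrier in the gas phase and in the conductor-like model of acetonitrile.

How often such an estimate holds was counted on some computed cases of the class; for further cases it may hold less often.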